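In `[CH:6]#[N+:4][CH2-:7].c1cc([C:2]#[CH:3])ccn1>>c1cc([C:2]2=[CH:3][CH:6]=[N:4][CH2:7]2)ccn1`, two bonds have to form, C6-C3 and C7-C2, and none has to break. As drawn, from left to right, this step is a 1,3-dipolar cycloaddition of a nitrile ylide to an alkyne. The nitrile ylide `[CH:6]#[N+:4][CH2-:7]` is an open chain of three heavy atoms with N4 in the middle, formally positive. C6, at one end, carries one hydrogen and is triply bonded to N4; C7, at the other end, is a methylene carbon with the formal negative charge. The alkyne `[CH:3]#[C:2]c1ccncc1` has a terminal carbon, C3, with one hydrogen, and an internal carbon, C2, attached to the pyridine ring at the position opposite the ring nitrogen. The product `[CH:6]1=[N:4][CH2:7][C:2](c2ccncc2)=[CH:3]1` is a neutral five-membered ring running C2, C3, C6, N4, C7. In it, C3-C2, triple in the alkyne, is a double bond, and the carbon-nitrogen link between C6 and N4 is a double bond as well. A solvent model enters by single points alone, on the geometries optimised in the gas phase; barriers are told in electronic energy, at B3LYP-D3(BJ)/def2-SVP; barriers are heights above the separated molecules. The barrier of this step is 4.1 kcal/mol in the gas phase, 4.8 kcal/mol in a conductor-like polarizable continuum model of toluene; that makes a shift of +0.7 kcal/mol. Taking the 305 counted steps of the class together, the median shift of the barrier is +1.0 kcal/mol; eight of ten lie between +0.6 kcal/mol and +1.4 kcal/mol; this step, itself counted, lies within that span. With a further step of the class in view, its barrier in the gas phase plus 1.0 kcal/mol stands for the one in the conductor-like model of toluene, plus or minus 0.4 kcal/mol, the span's greatest distance from the median; that margin is on the change of medium alone. Carried out on this step, the rule gives 4.1 kcal/mol plus 1.0 kcal/mol, that is 5.1 kcal/mol; in the conductor-like model of toluene the calculation finds 4.8 kcal/mol; the two lie 0.3 kcal/mol apart, inside the margin; the barrier in the gas phase, left as it is, lies 0.7 kcal/mol from the value computed in the conductor-like model of toluene.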